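Question: for the cycloaddition `CC(=O)[N-:5][N+:6](C)=[CH2:8].C=CC[CH:2]=[CH2:3]>>C=CC[C@H:2]1[CH2:8][N:6](C)[N:5](C(C)=O)[CH2:3]1`, how high is the barrier, how long are the two forming bonds at the saddle point, and where on the path does that saddle point lie?

The forecaster could see the drawn structures, the list of bonds that change, the method and the medium; it could see no energy, no length and no bond order. As to the structures, partner A is `[CH2:8]=[N+:6](C)[N-:5]C(C)=O`, which bears N5, N6 and C8, and partner B is `C=CC[CH:2]=[CH2:3]`, which bears C2 and C3. In partner A the positively charged N6 carries a methyl group and the methylene end C8, and its neighbour N5 bears the formal negative charge and the acetyl group. In partner B the double bond C2-C3 is terminal, and the second vinyl group is joined to C2 through a methylene group. C8-C2 forms and N5-C3 forms. The product therefore contains a five-membered ring with two adjacent nitrogen atoms.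

The forecaster reasoned that the acetyl group draws electron density off N5, and that this should make partner A sluggish. It thought that the alkene, lacking any conjugating or polarising substituent, would offer no help. Both points should push the barrier up, the forecaster argued. For the geometry, the forecaster judged C8 to be the electrophilic end of partner A and expected its bond to C2 to be the more advanced of the two. The bond from the acyl-bearing N5 to the terminal C3 should trail it somewhat, in the forecaster's view. The forecaster reasoned that both forming bonds would still be long and the partners only partly distorted, and that the barrier and the heat released would pull in opposite directions. It concluded that the transition state should be central.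

Now the calculation, geometry first. The optimised exo saddle point has C8-C2 measuring 2.27 Å at the transition state. On this carbon-carbon distance, the forecast of 2.20 Å for C8-C2 came out 0.07 Å too short, which counts as a hit. The other contact appears with N5-C3 measuring 2.28 Å. The forecast of 2.35 Å for N5-C3 came out 0.07 Å too long, which counts as a hit.

The energy needs a convention: barriers are counted from the complex of the two partners; unless something else is named they are given in electronic energy with zero-point energy, in the gas phase, at ωB97M-V/def2-TZVP//B3LYP-D3(BJ)/def2-SVP. From that starting point the climb comes out as a barrier of 13.6 kcal/mol in electronic energy with zero-point energy above the complex of the two partners at ωB97M-V/def2-TZVP//B3LYP-D3(BJ)/def2-SVP in the gas phase. For the height, the blind forecast of 19.0 kcal/mol for the barrier in electronic energy with zero-point energy above the complex of the two partners at ωB97M-V/def2-TZVP//B3LYP-D3(BJ)/def2-SVP in the gas phase came out 5.4 kcal/mol too high.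

What remains is the place of the saddle point on the path, and here the charges are IAO charges and the bond orders are of Wiberg's kind, in the IAO basis, at B3LYP-D3(BJ)/def2-SVP. By that count, C8-C2 has made 33% of its change in bond order at the transition state, and N5-C3 has made 28% of its change in bond order. On average the two forming bonds stand at 30% of their change in bond order. As for the position, the blind forecast that the transition state would be central does not hold: the saddle point is early.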